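Both reactions share one partner, `[O-][N+]#CCl`, and one set of reacting atoms, and both close the same kind of ring. The hydrogen member is drawn as `Cl[C:1]#[N+:9][O-:2].[CH2:5]=[S:3]>>Cl[C:1]1=[N:9][O:2][CH2:5][S:3]1`. Two bonds form, C1-S3 and O2-C5, and the atoms C1, N9, O2, C5 and S3 end up in a five-membered ring. S3-C5 drops to a single bond and C1-N9 to a double bond in the same step.

What differs is the thiocarbonyl partner. In the hydrogen member it is `[CH2:5]=[S:3]`, where C5 bears two hydrogens; in the ethyl member it is `CC[CH:5]=[S:3]`, where an ethyl group replaces one of them. The group stands directly on C5, an atom of the new O2-C5 bond. S3, its neighbour, carries the other new bond, C1-S3.

How high is the barrier with the ethyl group in place? Does O2-C5, the bond at the substituted carbon, come along any differently from C1-S3? What charge sits on C5 and on its neighbours at the transition state, and where does each reaction end?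

For the energies that answer these questions, barriers are counted from the separated molecules; unless something else is named they are given in electronic energy, in the gas phase, at ωB97M-V/def2-TZVP//B3LYP-D3(BJ)/def2-SVP. Setting the pair side by side, from the hydrogen member to the ethyl member the barrier in electronic energy above the separated molecules at ωB97M-V/def2-TZVP//B3LYP-D3(BJ)/def2-SVP in the gas phase goes up by 1.1 kcal/mol, from -0.1 kcal/mol to 1.0 kcal/mol.

Next come the transition states themselves, and for them the charges are IAO charges and the bond orders are of Wiberg's kind, in the IAO basis, at B3LYP-D3(BJ)/def2-SVP. The bond at the substituted carbon is the place to start, read against its partner C1-S3. At the transition state of the hydrogen member, C1-S3 and O2-C5 are about equally far along. With the ethyl group on C5, at the transition state of the ethyl member, C1-S3 and O2-C5 are about equally far along. Comparing the two structures, the two members are about the same in the share of its change in bond order that C1-S3 has made, the share of its change in bond order that O2-C5 has made and the charge on C1, all at the transition state. As for the position along the path, the transition state is early in both members.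

What of the atoms around the change? At C5 itself, the charge on C5 at the transition state of the ethyl member, -0.16 e, is more positive than that at the transition state of the hydrogen member, -0.33 e. Its neighbour S3 comes next: the charge on S3 at the transition state of the ethyl member, -0.06 e, is more negative than that at the transition state of the hydrogen member, -0.03 e. At the other end of the forming O2-C5 bond, the calculation sets O2 with a charge of -0.29 e at the transition state of the hydrogen member beside O2 with a charge of -0.31 e at the transition state of the ethyl member. A link between these charges and the barrier is left open here.

Where does each reaction end? The reaction energy in electronic energy between the separate, relaxed molecules of the two sides at ωB97M-V/def2-TZVP//B3LYP-D3(BJ)/def2-SVP in the gas phase for the hydrogen member, -59.0 kcal/mol, and that for the ethyl member, -58.5 kcal/mol, are about the same. The geometry optimisation has its own pair of barriers, and there the barrier in electronic energy above the separated molecules at B3LYP-D3(BJ)/def2-SVP in the gas phase for the hydrogen member, -3.7 kcal/mol, and that for the ethyl member, -3.1 kcal/mol, are about the same.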